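Two bonds have to form in `CCC[C:8]#[N+:3][S-:1].c1csc([CH:7]=[CH2:9])c1>>CCC[C:8]1=[N:3][S:1][C@H:7](c2cccs2)[CH2:9]1`: C8-C9 and S1-C7. Two further bonds change order. C8-N3 is drawn as a triple bond on the left and as a double bond on the right, while C9-C7 is drawn as a double bond on the left and as a single bond on the right. On the left, S1 carries the negative formal charge and N3 the positive one; the product carries no formal charges. C8 bears the propyl chain, C7 bears the thiophene ring, and C9 is the methylene end of the alkene. The sulfur thus ends up on the ring-bearing carbon, and the propyl-bearing carbon ends up on the methylene end. The product holds a five-membered ring, and the two molecules on the left have become one on the right. The step drawn here, read from left to right, is a 1,3-dipolar cycloaddition of a nitrile sulfide to an alkene.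

How high does the saddle point between these structures stand, and how does that height depend on the kind of energy quoted? In which direction does each added term move it? For all that follows, the level is ωB97M-V/def2-TZVP//B3LYP-D3(BJ)/def2-SVP in the gas phase and the energies are given in electronic energy, unless something else is named; a barrier is counted from the separated molecules. The starting point is a barrier of 7.9 kcal/mol in electronic energy above the separated molecules at ωB97M-V/def2-TZVP//B3LYP-D3(BJ)/def2-SVP in the gas phase.

Zero-point energy is the vibrational energy that a molecule retains even in its lowest vibrational state. With this term included, the saddle point carries a barrier of 8.7 kcal/mol in electronic energy with zero-point energy above the separated molecules at ωB97M-V/def2-TZVP//B3LYP-D3(BJ)/def2-SVP in the gas phase. Going from electronic energy to electronic energy with zero-point energy at B3LYP-D3(BJ)/def2-SVP in the gas phase moves the barrier, counted from the separated molecules, by 0.9 kcal/mol, which counts as about the same.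

Enthalpy is the next kind of energy to place. The saddle point then carries a barrier of 8.4 kcal/mol in enthalpy above the separated molecules at ωB97M-V/def2-TZVP//B3LYP-D3(BJ)/def2-SVP in the gas phase. Going from electronic energy to enthalpy at B3LYP-D3(BJ)/def2-SVP in the gas phase moves the barrier, counted from the separated molecules, by 0.5 kcal/mol, which counts as about the same.

Free energy comes next, and the step then has a barrier of 21.6 kcal/mol in free energy (harmonic, 1 atm) above the separated molecules at ωB97M-V/def2-TZVP//B3LYP-D3(BJ)/def2-SVP in the gas phase. Going from electronic energy to free energy (harmonic, 1 atm) at B3LYP-D3(BJ)/def2-SVP in the gas phase raises the barrier, counted from the separated molecules, by 13.7 kcal/mol.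

The treatment of the low modes is a further choice. The calculation then arrives at a barrier of 22.7 kcal/mol in free energy (low modes after Grimme, 1 atm) above the separated molecules at ωB97M-V/def2-TZVP//B3LYP-D3(BJ)/def2-SVP in the gas phase. Going from electronic energy to free energy (low modes after Grimme, 1 atm) at B3LYP-D3(BJ)/def2-SVP in the gas phase raises the barrier, counted from the separated molecules, by 14.8 kcal/mol.

The standard state is the remaining choice, and it applies to both treatments of the low modes. The harmonic treatment comes with a barrier of 19.7 kcal/mol in free energy (harmonic, 1 M) above the separated molecules at ωB97M-V/def2-TZVP//B3LYP-D3(BJ)/def2-SVP in the gas phase. Going from electronic energy to free energy (harmonic, 1 M) at B3LYP-D3(BJ)/def2-SVP in the gas phase raises the barrier, counted from the separated molecules, by 11.8 kcal/mol. The treatment after Grimme comes with a barrier of 20.8 kcal/mol in free energy (low modes after Grimme, 1 M) above the separated molecules at ωB97M-V/def2-TZVP//B3LYP-D3(BJ)/def2-SVP in the gas phase. Going from electronic energy to free energy (low modes after Grimme, 1 M) at B3LYP-D3(BJ)/def2-SVP in the gas phase raises the barrier, counted from the separated molecules, by 12.9 kcal/mol.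

What remains is where the step leads. The step has a -38.9 kcal/mol reaction energy in electronic energy between the minima at the two ends of the path at ωB97M-V/def2-TZVP//B3LYP-D3(BJ)/def2-SVP in the gas phase. The step also has a -29.8 kcal/mol reaction energy in electronic energy between the minima at the two ends of the path at B3LYP-D3(BJ)/def2-SVP in the gas phase.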